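`C/[CH:2]=[CH:9]/OC(F)(F)F.CC(C)[C:6](=[O:10])[O:5][OH:8]>>C[C@@H:2]1[C@@H:9](OC(F)(F)F)[O:8]1.CC(C)[C:6]([OH:10])=[O:5]`

`CS(=O)(=O)/[CH:9]=[CH:2]/C.CC(C)[C:6](=[O:10])[O:5][OH:8]>>CS(=O)(=O)[C@H:9]1[C@H:2](C)[O:8]1.CC(C)[C:6]([OH:10])=[O:5]`

The two reactions shown share their class: either one, taken from left to right as drawn, is an epoxidation of an alkene by a peracid (the Prilezhaev reaction).

A single group differs between the two structures: where the trifluoromethoxy member has a trifluoromethoxy group on C9, the methylsulfonyl member has a methylsulfonyl group on that atom. The trifluoromethoxy group is attached to C9 through its oxygen atom, the methylsulfonyl group through its sulfur atom. On the left-hand side of each reaction stand two molecules: an alkene, which carries a methyl group on C2, and a peracid, in which an isopropyl group stands on C6 and the atoms O5 and O8 link C6 to H8. On the right-hand side of each reaction stand an epoxide, a three-membered ring of C2, C9 and O8, and a carboxylic acid built on C6. Both members have the same changes of bonds. The right-hand side has three bonds that are absent from the left-hand side: C2-O8, C9-O8 and H8-O10. O8-H8 and O8-O5 are gone. C2-C9 drops to a single bond, C6-O10 drops to a single bond, and O5-C6 rises to a double bond. The changed group stands directly on C9, an atom whose bonds change, on both sides: on an alkene carbon on the left and on a ring carbon on the right, in each case next to C2.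

The reaction energies compared are electronic ones, from the single level B3LYP-D3(BJ)/def2-SVP; one definition serves both members: right-hand side less left-hand side, taken between the separate, relaxed molecules of the two sides; the structures of reactants and products were optimised once, in the gas phase, and both media use them; a difference of 1.0 kcal/mol or less is too close to call; above that, the lower reaction energy is the more negative or less positive one. Taken in the gas phase, the reaction energy is -51.5 kcal/mol in the trifluoromethoxy member's case and -48.0 kcal/mol in the methylsulfonyl member's; the trifluoromethoxy member's reaction energy is the lower of the two, by 3.5 kcal/mol. For the reaction energy in a conductor-like polarizable continuum model of acetonitrile the calculation returns -54.2 kcal/mol for the trifluoromethoxy member and -48.8 kcal/mol for the methylsulfonyl member; the two differ by 5.4 kcal/mol, with the trifluoromethoxy member the lower. The methylsulfonyl member's reaction energy less the trifluoromethoxy member's equals the energy of an exchange on paper, in which the methylsulfonyl member's reaction runs forwards and the trifluoromethoxy member's backwards. As the medium changes, the trifluoromethoxy member's reaction energy shifts by -2.7 kcal/mol, the methylsulfonyl member's by -0.8 kcal/mol; the difference reads +3.5 kcal/mol in the gas phase and +5.4 kcal/mol in the conductor-like model of acetonitrile and so changes by 1.9 kcal/mol. For this class the count runs over 570 pairs, which draw on 412 reactions: by size, reaction energies shift by 2.7 kcal/mol in the median and differences change by 0.3 kcal/mol; eight in ten differences change by no more than 0.8 kcal/mol; a lower member can be named in the gas phase in 314 pairs: in the conductor-like model of acetonitrile the same member is lower in 288, the other in none, and the call is too close in 26; this pair is part of that count. In the case of one more pair from this class, carry the difference in the gas phase over unchanged; eight times out of ten the difference in the conductor-like model of acetonitrile lies within 0.8 kcal/mol of that; in 288 of the 314 ranked pairs the lower member stays the same; the 0.3 kcal/mol of a difference compares with 2.7 kcal/mol for a reaction energy on its own: at least double; whether the continuum model is right in itself, these counts do not say. Carried over unchanged, this pair's difference would be off by 1.9 kcal/mol, outside the 0.8 kcal/mol allowed; and the trifluoromethoxy member keeps the lower reaction energy from the gas phase to the conductor-like model of acetonitrile.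

How often such an estimate holds was counted on some computed cases of the class; for further cases it may hold less often.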